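What does the step `COC(C)(C)[CH:1]=[O+:6][BH-:8](C)C>>COC(C)(C)[CH2:1][O:6][B:8](C)C` do to its reacting atoms? The bond H8-C1 has to be made and the bond B8-H8 has to be broken. As drawn, from left to right, this step is a hydride shift from boron to carbon in the Lewis adduct of a borane and a carbonyl compound. The reactant carries a formal positive charge on O6 and a formal negative charge on B8, and its net charge is zero. B8 has four bonds in the reactant: to O6, to H8 and to two methyl groups. C1 is doubly bonded to O6 and holds one hydrogen and one further carbon, and that carbon bears a methoxy group and two methyl groups. H8 passes from B8 to C1. C1-O6 drops to a single bond. In the product C1 holds two hydrogens, the former H8 among them. B8 in the product has three bonds, to O6 and to two methyl groups, and O6 is joined by single bonds to C1 and B8. The drawn product carries no formal charges. Every barrier here is an electronic energy at B3LYP-D3(BJ)/def2-SVP; the geometries are those optimised in the gas phase, and a solvent model enters by single-point energies on them; barriers are heights above the reactant at its lowest located minimum. This step's barrier stands at 14.7 kcal/mol in a conductor-like polarizable continuum model of acetonitrile and at 15.5 kcal/mol in the SMD (solvation model based on density) continuum model of acetonitrile, a shift of +0.8 kcal/mol with the change of model. With 257 steps of this class counted, the barrier shifts by a median of +0.6 kcal/mol, in eight of ten steps by +0.3 kcal/mol to +0.8 kcal/mol; this step is one of the counted; it lies at the upper edge of that span. With a further step of the class in view, the class's rule gives that step's barrier in the SMD model of acetonitrile as the one in the conductor-like model of acetonitrile plus 0.6 kcal/mol, the margin being 0.3 kcal/mol (so far does the span reach from its median); the margin is on the shift alone, not on how true either model is. This step's barrier by the rule is 14.7 kcal/mol plus 0.6 kcal/mol, which is 15.3 kcal/mol; in the SMD model of acetonitrile the calculation finds 15.5 kcal/mol; the two lie 0.2 kcal/mol apart, inside the margin; the barrier in the conductor-like model of acetonitrile, left as it is, lies 0.8 kcal/mol from the value computed in the SMD model of acetonitrile.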